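Two bonds have to be made in `C/[CH:3]=[N+:5](/C)[O-:7].CN(C)[C:1]#[C:4]C>>CN(C)[C:1]1=[C:4](C)[O:7][N:5](C)[C@@H:3]1C`: C3-C1 and O7-C4. The drawing marks none for breaking. Two partners stand on the left, and one ring stands on the right. The step drawn here, read from left to right, is a 1,3-dipolar cycloaddition of a nitrone to an alkyne.

In the nitrone, C3 carries a methyl group and a hydrogen and is joined by a double bond to N5. N5 carries a second methyl group and the positive formal charge, and its other neighbour, O7, carries the negative one. In the alkyne, a triple bond joins C1 and C4; C1 carries the dimethylamino group and C4 a methyl group. The right side of the drawing pairs C3 with the carbon that bears the dimethylamino group, and O7 with the carbon that bears the methyl group. Five atoms, C1, C4, O7, N5 and C3, then make up a ring. In that ring, C3-N5 drops to a single bond and C1-C4 drops to a double bond. N5 and O7 are drawn neutral there, and C3, with its hydrogen and its methyl group, is a stereocentre.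

Here the level is B3LYP-D3(BJ)/def2-SVP in the gas phase, energies are told in electronic energy and a barrier is measured from the complex of the two partners, save where something else is named. The bond orders are of Wiberg's kind, in the IAO basis.

Along the path from the two partners to the ring, where does the transition state lie? The transition state comes at 40% of the stretch of the path in which the bonds change. How high does it stand? The calculation finds a barrier that comes to 19.7 kcal/mol in electronic energy above the complex of the two partners at B3LYP-D3(BJ)/def2-SVP in the gas phase, beside a barrier that comes to 22.8 kcal/mol in electronic energy above the complex of the two partners at ωB97M-V/def2-TZVP//B3LYP-D3(BJ)/def2-SVP in the gas phase. How far have the two forming bonds come there? The two forming bonds have made 30% of their change in bond order at the transition state, on average: by that measure (under 40% early, over 60% late) it is early; where it lies on the way, in per cent of the stretch, is another measure. Along the path the bonds change in one stage.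

The atoms to watch on the way to the ring are the pairs C3 and C1, and O7 and C4. At 49% of the stretch of the path in which the bonds change, the electronic energy at B3LYP-D3(BJ)/def2-SVP in the gas phase is 18.5 kcal/mol above the complex of the two partners, with C3-C1 at 2.16 Å (bond order 0.42), O7-C4 at 2.04 Å (0.40). Then C3-C1 and O7-C4 are the bonds to read once more. At 98% of that stretch the energy is -25.9 kcal/mol, with C3-C1 at 1.60 Å (bond order 0.93), O7-C4 at 1.47 Å (0.94). From the point at 98% of that stretch the energy has 12.2 kcal/mol yet to fall to the minimum at the product end of the path. The step has a -38.1 kcal/mol reaction energy in electronic energy between the minima at the two ends of the path at B3LYP-D3(BJ)/def2-SVP in the gas phase.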